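Take this step, `CC(C)(C)C(=O)[C@H]1C[C@H:9]2[N:6]=[N:7][C@@H:1]1[CH:5]=[N:2]2>>CC(C)(C)C(=O)[C@H]1C[CH:9]=[N:2][CH:5]=[CH:1]1.[N:7]#[N:6]`, and look at what sits on and next to its reacting atoms. As drawn, from left to right, this step is a retro-Diels-Alder loss of dinitrogen from the bicyclic adduct of an azine and an alkene. Where do you start on the left-hand molecule? At its two bridgeheads, C1 and C9, each a ring carbon with one hydrogen. Three bridges join them: N7 and N6 make up one, C5 and N2 another, and two saturated carbons the third. What stands next to C1? One of those saturated carbons, which carries a carbonyl group with a tert-butyl group on it, together with N7 and C5. What stands next to C9? A methylene carbon, together with N6 and N2. C5 carries one hydrogen, and N2, N6 and N7 carry none. And on the right-hand side? You find two molecules. One is dinitrogen, `[N:7]#[N:6]`. The other, `CC(C)(C)C(=O)[C@@H]1[CH:1]=[CH:5][N:2]=[CH:9]C1`, is a single six-membered ring with one nitrogen in it. Which bonds are gone? C1-N7 breaks, and N6-C9 breaks. What is new on the product side? N7-N6 rises to a triple bond. C1-C5 rises to a double bond, and C9-N2 rises to a double bond, while N2-C5 drops to a single bond. The comparison is of electronic energies in the gas phase; reaction energies are differences between the separate, relaxed molecules of the two sides; one set of geometries, optimised at B3LYP-D3(BJ)/def2-SVP, serves both levels. This step's reaction energy is -36.5 kcal/mol at B3LYP/def2-SVP and -31.5 kcal/mol at B3LYP-D3(BJ)/def2-SVP: a shift of +5.0 kcal/mol. Over 538 counted steps of this class, the same change of level shifts the reaction energy by +5.4 kcal/mol in the median, by +4.8 kcal/mol to +5.9 kcal/mol in eight of ten; this step, one of those counted, lies inside that span. For a further step in this class, add 5.4 kcal/mol to its reaction energy at B3LYP/def2-SVP to estimate the one at B3LYP-D3(BJ)/def2-SVP, give or take 0.6 kcal/mol (how far the span above reaches from its median); the margin is on the shift between the two levels alone, not on how accurate either level is. On this step: -36.5 kcal/mol plus 5.4 kcal/mol gives -31.1 kcal/mol; the calculation at B3LYP-D3(BJ)/def2-SVP has -31.5 kcal/mol; 0.4 kcal/mol apart, inside the margin.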